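`COC(=O)[C:9]1=[CH:4][CH:1]=[CH:5][C@@H:3]1[SiH3:6]`

The reactant is built on a five-membered carbon ring. The silyl group sits on C3 and the ester group on the neighbouring C9. The other neighbour of C3 is C5, which bears hydrogen, and the reaction as drawn is `COC(=O)[C:9]1=[CH:4][CH:1]=[CH:5][C@@H:3]1[SiH3:6]>>COC(=O)[C:9]1=[CH:3][C@@H:5]([SiH3:6])[CH:1]=[CH:4]1`. As drawn, from left to right, this step is a [1,5]-sigmatropic shift of a silyl group around a cyclopentadiene ring. In the same step Si6-C3 breaks and Si6-C5 forms, C3-C9 rises to a double bond, C1-C4 rises to a double bond, C5-C1 drops to a single bond, and C4-C9 drops to a single bond.

The forecaster reasoned that silicon would bridge C3 and C5 at the edge of the ring. It thought that the long and weak carbon-silicon bond should make the step easy. It reasoned that the diffuse bonding orbital of silicon would overlap with both carbons at once. The forecaster expected the ester group to be in linear conjugation with the diene in the reactant. It expected a less stabilizing cross-conjugation in the product. It reasoned, mistakenly, that the product would also give up a donation from the carbon-silicon bond into the conjugated system, when in fact that bond is allylic to the diene in the product too and can still donate. On the forecaster's reasoning, the product should therefore lie above the reactant.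

How high is the saddle point? Energies are given in electronic energy at ωB97M-V/def2-TZVP//B3LYP-D3(BJ)/def2-SVP in the gas phase, unless something else is named, and a barrier is counted from the reactant at its lowest located minimum. The calculation gives a barrier of 12.5 kcal/mol in electronic energy above the reactant at its lowest located minimum at ωB97M-V/def2-TZVP//B3LYP-D3(BJ)/def2-SVP in the gas phase. The blind forecast of 13.0 kcal/mol for the barrier in electronic energy above the reactant at its lowest located minimum at ωB97M-V/def2-TZVP//B3LYP-D3(BJ)/def2-SVP in the gas phase came out 0.5 kcal/mol too high, which counts as a hit.

The same saddle point can be quoted in other kinds of energy. The first step along this sequence brings a barrier of 12.2 kcal/mol in electronic energy with zero-point energy above the reactant at its lowest located minimum at ωB97M-V/def2-TZVP//B3LYP-D3(BJ)/def2-SVP in the gas phase. Next comes a barrier of 11.8 kcal/mol in enthalpy above the reactant at its lowest located minimum at ωB97M-V/def2-TZVP//B3LYP-D3(BJ)/def2-SVP in the gas phase. The harmonic treatment then yields a barrier of 12.9 kcal/mol in free energy (harmonic, 1 atm) above the reactant at its lowest located minimum at ωB97M-V/def2-TZVP//B3LYP-D3(BJ)/def2-SVP in the gas phase. A change of standard state brings a barrier of 12.9 kcal/mol in free energy (harmonic, 1 M) above the reactant at its lowest located minimum at ωB97M-V/def2-TZVP//B3LYP-D3(BJ)/def2-SVP in the gas phase.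

The treatment of low modes after Grimme gives each vibration an entropy between that of a harmonic oscillator and that of a free rotor, closer to the rotor the softer the vibration, while zero-point energy and enthalpy stay harmonic. This treatment yields a barrier of 12.8 kcal/mol in free energy (low modes after Grimme, 1 atm) above the reactant at its lowest located minimum at ωB97M-V/def2-TZVP//B3LYP-D3(BJ)/def2-SVP in the gas phase. At the other standard state the figure is a barrier of 12.8 kcal/mol in free energy (low modes after Grimme, 1 M) above the reactant at its lowest located minimum at ωB97M-V/def2-TZVP//B3LYP-D3(BJ)/def2-SVP in the gas phase.

The count can also start on the path itself, and there the calculation has a barrier of 12.5 kcal/mol in electronic energy above the minimum at the reactant end of the path at ωB97M-V/def2-TZVP//B3LYP-D3(BJ)/def2-SVP in the gas phase.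

The step ends in a reaction energy in electronic energy between the minima at the two ends of the path at ωB97M-V/def2-TZVP//B3LYP-D3(BJ)/def2-SVP in the gas phase that comes to 1.5 kcal/mol. The same path has a reaction energy in electronic energy between the minima at the two ends of the path at B3LYP-D3(BJ)/def2-SVP in the gas phase that comes to 2.5 kcal/mol. The two sides also show a reaction energy in electronic energy between the separate, relaxed molecules of the two sides at ωB97M-V/def2-TZVP//B3LYP-D3(BJ)/def2-SVP in the gas phase that comes to 1.4 kcal/mol. The blind forecast of 1.5 kcal/mol for the reaction energy in electronic energy between the separate, relaxed molecules of the two sides at ωB97M-V/def2-TZVP//B3LYP-D3(BJ)/def2-SVP in the gas phase came out 0.1 kcal/mol too high, which counts as a hit.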